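What sits on and next to the reacting atoms can be read straight off the drawn step, `CO[B:5](OC)[CH2:7]/[CH:8]=[CH:3]/Cl.FC(F)C[CH:9]=[O:4]>>CO[B:5](OC)[O:4][C@@H:9](CC(F)F)[C@@H:3](Cl)[CH:8]=[CH2:7]`.

The step drawn here, read from left to right, is an allylboration of an aldehyde.

On the left, `CO[B:5]([CH2:7]/[CH:8]=[CH:3]/Cl)OC` is a dimethyl allylboronate: boron B5 carries two methoxy groups and is bonded to the methylene carbon C7. C7 is joined to C8, and C8 is double-bonded to C3, which bears a chlorine. Across that double bond the chlorine and C7 are drawn trans. Beside it stands `[O:4]=[CH:9]CC(F)F`, an aldehyde with carbonyl oxygen O4 on carbonyl carbon C9; C9 bears a hydrogen and a methylene group that leads to a difluoromethyl end. On the right there is one molecule, `[CH2:7]=[CH:8][C@H:3](Cl)[C@H:9](CC(F)F)[O:4][B:5](OC)OC`, a borate ester. Two bonds are new on this side: C3-C9, carbon to carbon, and B5-O4, boron to oxygen. One bond is gone: C7-B5. C8-C7 rises to a double bond, which leaves C7 as a terminal methylene. C3-C8 drops to a single bond, and O4-C9 drops to a single bond as well. The chlorine-bearing carbon C3 and the oxygen-bearing carbon C9 are neighbours in the product, and the drawing gives each of them a defined configuration. Boron B5 ends up bonded to three oxygens, O4 among them.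

Throughout this class two molecules become one; geometries, harmonic frequencies and energies are all computed at B3LYP-D3(BJ)/def2-SVP in the gas phase; each reaction energy is the difference between the separate, relaxed molecules of the two sides: what the product side has, less what the reactant side has; each species counts as an ideal gas at 1 atm, 298.15 K.

The correction of this step is +16.4 kcal/mol: its reaction energy is -48.5 kcal/mol in electronic energy and -32.1 kcal/mol in free energy.

+13.1 kcal/mol is the entropy term by itself: two freely moving molecules have become one, which trades translation and rotation for vibration; beside the entropy term stands +3.3 kcal/mol of zero-point energy and thermal enthalpy.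

Leaving the class aside and counting all 22,021 computed steps in which two molecules become one, none larger than 28 non-hydrogen atoms, the correction has a median of +18.1 kcal/mol, and four in five lie between +16.1 kcal/mol and +19.7 kcal/mol; a step of an unknown class can go by this: add 18.1 kcal/mol to its electronic reaction energy, give or take 2.0 kcal/mol. That count is mostly of cycloadditions, though, and a whole class of any kind can lie outside its margin, often at about 15 kcal/mol.

In this one class 98 steps are counted: median correction +16.9 kcal/mol, four fifths of them between +15.9 kcal/mol and +18.5 kcal/mol; this step lies inside that range.

For a further step of the class: add 16.9 kcal/mol to its electronic reaction energy to obtain the one in free energy; margin 1.6 kcal/mol, as far as that range reaches from the median; what the margin covers is the correction's spread, not the error of a reaction energy.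

On this step the coarser rule gives -30.4 kcal/mol against -32.1 kcal/mol computed: 1.7 kcal/mol apart, inside the coarser rule's margin of 2.0 kcal/mol.

The class's rule yields -48.5 kcal/mol plus 16.9 kcal/mol, that is -31.6 kcal/mol, and leaves 0.5 kcal/mol to the computed -32.1 kcal/mol: inside the class's margin of 1.6 kcal/mol; here the class's rule comes nearer.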